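`O=[C:7]=[C:9](F)F.COC(C[C:2]#[CH:3])OC`

Two bonds have to be made on this board, C9-C3 and C7-C2, and we read them off the reaction as drawn, `O=[C:7]=[C:9](F)F.COC(C[C:2]#[CH:3])OC>>COC(C[C:2]1=[CH:3][C:9](F)(F)[C:7]1=O)OC`. No bond has to break outright, yet two bonds change in the drawing: C9-C7 drops to a single bond, and C2-C3 goes from a triple bond to a double bond.

Let us walk around the left side. C7 carries the oxygen and is double-bonded to C9, and C9 carries both fluorines. In the other molecule, C3 is the terminal alkyne carbon with its hydrogen, and C2 is joined to the methylene group, which leads on to the carbon bearing two methoxy groups. Those methoxy groups stand as drawn on both sides. On the right side, C7 keeps its oxygen, C9 keeps its fluorines and C3 keeps its hydrogen. The ring in the drawn product has four members, and it carries a carbonyl group.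

The step drawn here, read from left to right, is a [2+2] cycloaddition of a ketene with an alkyne to a cyclobutenone.

Some conventions go on the board now. Unless something else is named, barriers are counted from the complex of the two partners and given in electronic energy, in the gas phase, at B3LYP-D3(BJ)/def2-SVP. As for the bonds, charges are IAO charges and bond orders are Wiberg bond orders in the IAO basis.

How high is the pass we have to cross? The calculation gives a barrier of 8.0 kcal/mol at B3LYP-D3(BJ)/def2-SVP in the gas phase, in electronic energy, above the complex of the two partners. Right beside it stands a barrier of 10.2 kcal/mol at ωB97M-V/def2-TZVP//B3LYP-D3(BJ)/def2-SVP in the gas phase, in electronic energy, above the complex of the two partners.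

Where along the bond changes does that pass sit? The transition state lies at 19% of the stretch of the path in which the bonds change.

Do we call it early or late? Early or late is judged here by the bond orders: on average the two forming bonds have come 23% of their way at the transition state (early under 40%, late over 60%), which makes it early; the place on the way, in per cent of the stretch, is a second measure.

Do C7-C2 and C9-C3 change together or one after the other? Along the path C7-C2 changes before C9-C3. The path runs in two stages through a single transition state, with no minimum between them.

Where does each of the two new bonds reach the midpoint of its change? C7-C2 reaches half of its change at 23% of the stretch of the path in which the bonds change, and C9-C3 reaches half of its change at 65% of that stretch.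

For C7-C2 and C9-C3 we now go to the path itself, where the point at 25% of the stretch of the path in which the bonds change has an electronic energy at B3LYP-D3(BJ)/def2-SVP in the gas phase of 6.9 kcal/mol above the complex of the two partners, with 2.68 Å for C9-C3 (bond order 0.18), 1.73 Å for C7-C2 (0.57).

Keeping the same two bonds in view, we see that the point at 100% of that stretch has an energy of -32.8 kcal/mol, with 1.62 Å for C9-C3 (bond order 0.91), 1.49 Å for C7-C2 (0.97).

The point at 100% of that stretch is not the path's end: its energy stands 36.5 kcal/mol above the minimum at the product end of the path. The step has a reaction energy of -69.3 kcal/mol at B3LYP-D3(BJ)/def2-SVP in the gas phase, in electronic energy, between the minima at the two ends of the path.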